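The bromo member: `C[B:8](C)[C@H:9]1[CH:5]=[CH:1][CH:3]=[C:2]1Br>>C[B:8](C)[C@@H:5]1[CH:9]=[C:2](Br)[CH:3]=[CH:1]1`

The pentafluorophenyl member: `C[B:8](C)[C@H:9]1[CH:5]=[CH:1][CH:3]=[C:2]1c1c(F)c(F)c(F)c(F)c1F>>C[B:8](C)[C@@H:5]1[CH:9]=[C:2](c2c(F)c(F)c(F)c(F)c2F)[CH:3]=[CH:1]1`

The two reactions shown share their class: either one, taken from left to right as drawn, is a [1,5]-sigmatropic shift of a boryl group around a cyclopentadiene ring.

The bromo member and the pentafluorophenyl member share a five-membered carbon ring that carries a dimethylboryl group and one other substituent. On the left-hand side of each, boron B8 is bonded to C9, the one ring carbon that stands in no ring double bond and that also bears a hydrogen; C9 has C5 and C2 as its neighbours in the ring, and the ring double bonds are C5-C1 and C3-C2. The right-hand side of each is an isomer of its left-hand side, and the changes are the same in both members. B8-C5 forms and B8-C9 breaks, which leaves C5 as the ring carbon that holds boron and a hydrogen. C9-C2 rises to a double bond and C1-C3 rises to a double bond. C5-C1 drops to a single bond and C3-C2 drops to a single bond.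

The one group changed from one member to the other is the substituent on C2: a bromine atom in the bromo member, a pentafluorophenyl ring bonded through one of its carbons in the pentafluorophenyl member. It stands on C2 on both sides, and C2 is itself an atom whose ring bonds change. On the left-hand side, C2 is next to C9, the carbon that holds boron. On the right-hand side, C2 is still next to C9, and the carbon that holds boron, C5, lies two bonds away from it.

The four reaction energies are electronic energies, computed at B3LYP-D3(BJ)/def2-SVP; a reaction energy is, for both members, the difference between the reactant and the product, each at its lowest located minimum, left-hand side subtracted from right-hand side; a difference of 1.0 kcal/mol or less is too close to call; above that, the lower reaction energy is the more negative or less positive one; the four numbers rest on the structures optimised in the gas phase.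

For the reaction energy in the gas phase the calculation returns 1.3 kcal/mol for the bromo member and 4.2 kcal/mol for the pentafluorophenyl member; the two differ by 2.9 kcal/mol, with the bromo member the lower.

Taken in a conductor-like polarizable continuum model of acetonitrile, the reaction energy is 1.1 kcal/mol in the bromo member's case and 3.8 kcal/mol in the pentafluorophenyl member's; the bromo member's reaction energy is the lower of the two, by 2.7 kcal/mol.

The difference, the pentafluorophenyl member's reaction energy less the bromo member's, is what a formal exchange would cost or give: the pentafluorophenyl member's reaction forwards together with the bromo member's backwards.

From the gas phase to the conductor-like model of acetonitrile, -0.2 kcal/mol is the shift of the bromo member's reaction energy and -0.4 kcal/mol that of the pentafluorophenyl member's; the difference between the two changes by 0.2 kcal/mol, from +2.9 kcal/mol to +2.7 kcal/mol.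

For 65 pairs from 50 reactions of the class, this change of medium shifts a reaction energy by 0.2 kcal/mol and the difference within a pair by 0.3 kcal/mol, median sizes; in eight pairs out of ten the difference changes by at most 0.9 kcal/mol; a lower member can be named in the gas phase in 47 pairs: in the conductor-like model of acetonitrile the same member is lower in 46, the other in none, and the call is too close in 1; this pair was itself counted.

On a further pair from this class, the difference in the conductor-like model of acetonitrile can be put equal to the one in the gas phase, a rule that is off by 0.9 kcal/mol or less eight times out of ten; of the 47 ranked pairs the ranking survives in 46; single reaction energies are shifted no more than differences in this class: 0.2 kcal/mol against 0.3 kcal/mol in the median; whether the continuum model is right in itself, these counts do not say.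

The rule, applied to this pair, misses by 0.2 kcal/mol, within the 0.9 kcal/mol allowed; and the bromo member keeps the lower reaction energy from the gas phase to the conductor-like model of acetonitrile.

How often such an estimate holds was counted on some computed cases of the class; for further cases it may hold less often.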